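`C[C@:7]12[CH:3]=[CH:6][C@H:4]([O:9][C:2]1=O)[CH:8]=[C:11]2c1cccs1`

The drawing of the bicyclic reactant already says much about the reacting atoms. C7 is a quaternary carbon: it carries a methyl group and is joined to the carbonyl carbon C2, to C3 and to C11. C11, next to it, bears a thienyl group. C4, the other bridgehead, carries a hydrogen and is joined to the ring oxygen O9, to C6 and to C8. C2 and O9 are bonded to each other and form the ester group that spans the two bridgeheads. The double bonds C3-C6 and C11-C8 lie on either side of that span.

The reaction as drawn is `C[C@:7]12[CH:3]=[CH:6][C@H:4]([O:9][C:2]1=O)[CH:8]=[C:11]2c1cccs1>>C[c:7]1[cH:3][cH:6][cH:4][cH:8][c:11]1-c1cccs1.O=[C:2]=[O:9]`. As drawn, from left to right, this step is a retro-Diels-Alder loss of carbon dioxide from the bicyclic adduct of a 2-pyrone and an alkyne.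

Two bonds break, C7-C2 and C4-O9. The atoms C2 and O9 leave in carbon dioxide, and the six carbons C7, C3, C6, C4, C8 and C11 end up in a benzene ring that bears the methyl group on C7 and the thienyl group on C11.

The forecaster reasoned that both bonds would break in one concerted passage through a single transition state. The forecaster argued that C4-O9 should be the weaker bond because an allylic C4 could delocalise its developing positive or radical character into C3-C6. It reasoned that the oxygen could draw electron density onto itself. The forecaster expected C7-C2 to be stiffer at its quaternary carbon and to lag behind C4-O9 within the same stage. The forecaster expected the bicyclic ring system and the forming benzene ring to keep the barrier moderate, and it guessed a transition state roughly central on the path.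

For the numbers along the path, the level is B3LYP-D3(BJ)/def2-SVP in the gas phase and the energies are given in electronic energy, unless something else is named; a barrier is counted from the minimum at the reactant end of the path. By bond order is meant the Wiberg bond order in the IAO basis, by charge the IAO charge.

Where does the transition state lie? The transition state lies at 34% of the stretch of the path in which the bonds change. The blind forecast that the transition state would be central does not hold: the two breaking bonds have made 39% of their change in bond order at the transition state, on average: by that measure (under 40% early, over 60% late) it is early; where it lies on the way, in per cent of the stretch, is another measure.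

How high is it? The climb to the transition state comes to a barrier of 18.8 kcal/mol in electronic energy above the minimum at the reactant end of the path at ωB97M-V/def2-TZVP//B3LYP-D3(BJ)/def2-SVP in the gas phase. Beside it stands a barrier of 13.7 kcal/mol in electronic energy above the minimum at the reactant end of the path at B3LYP-D3(BJ)/def2-SVP in the gas phase. The blind forecast of 28.0 kcal/mol for the barrier in electronic energy above the minimum at the reactant end of the path at B3LYP-D3(BJ)/def2-SVP in the gas phase was 14.3 kcal/mol too high.

How do C4-O9 and C7-C2 stand relative to each other at that point? At the transition state, C4-O9 is further along than C7-C2. Over the whole stretch, C4-O9 is half changed at 34% of the stretch of the path in which the bonds change, and C7-C2 is half changed at 49% of that stretch. On the sequence of the two bonds, the blind forecast that C4-O9 would change before C7-C2 along the path has the numbers leaning in its favour: they put C4-O9 ahead, though not by enough on every measure for a firm call. The forecast that the path would run in one stage holds: along the path the bonds change in one stage.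

Turning back to C7-C2 and C4-O9 on the way down the path, 48% into the stretch of the path in which the bonds change, the electronic energy at B3LYP-D3(BJ)/def2-SVP in the gas phase stands at 10.5 kcal/mol above the minimum at the reactant end of the path; C7-C2 is 1.90 Å long (bond order 0.46), C4-O9 is 2.03 Å long (0.26). Then, for the same two bonds, 97% into that stretch the energy stands at -25.5 kcal/mol; C7-C2 is 2.39 Å long (bond order 0.08), C4-O9 is 2.37 Å long (0.02).

The point at 97% of that stretch is not the path's end: its energy stands 27.2 kcal/mol above the minimum at the product end of the path. The step has a -52.7 kcal/mol reaction energy in electronic energy between the minima at the two ends of the path at B3LYP-D3(BJ)/def2-SVP in the gas phase.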